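Exam question: describe from the drawn structures the single step `C1C(C1)Nc1n2ncc(c2nc(c1)Nc1[c:4]c(c(cn1)C)N(C[CH:2]=[CH2:9])C(C)=O)C#N>>N(c1ncc(C)c2[c:4]1[CH2:9][CH:2]CN2C(C)=O)c1cc(NC2CC2)n2c(c(cn2)C#N)n1`.

How long is the new bond at the saddle point, and how high is the barrier to reach it?

In kind, the step is an attack of an aryl radical on an allyl group that closes a six-membered ring.

In the reactant, C4 is a ring carbon bearing the unpaired electron, in a six-membered ring that holds one nitrogen. One neighbour of C4 carries the amino link to the fused ring system. The other neighbour carries an amide nitrogen, and that nitrogen bears an acetyl group and the allyl group. The allyl group has C2 and C9 joined by a double bond, with C9 as its terminal methylene. The bond C9-C4 forms. C9-C2 becomes single. In the product, the unpaired electron stands on C2, and C4 has become part of a second ring fused to the first.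

What does the double bond look like in the reactant, and what do the two reacting bonds look like at the saddle point? For the double bond, the computation returns C9-C2 of length 1.32 Å at the reactant end. The two reacting bonds come out as C9-C4 measuring 2.33 Å in the transition state and C9-C2 measuring 1.35 Å in the transition structure. The closed ring carries C9-C4 at 1.51 Å in the path's last minimum, beside C9-C2 of length 1.49 Å at the path's end.

What does the step cost, and where does it finish? For the energies, values are gas-phase free energy (298 K and 1 atm, low modes after Grimme), counted from the path's first minimum. The origin of both geometries and energies is the neural network potential OrbMol v2. The step has a 4.6 kcal/mol barrier. Its balance is a -36.8 kcal/mol reaction energy, from start to end of the path. The barrier is that of a single starting conformer. The potential aims to copy ωB97M-V with def2-TZVPD.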